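Let us put two molecules on the board: `C1CC1[N+:4](=[CH2:8])[O-:2]`, with a cyclopropyl group on N4, a methylene end at C8 and a formally negative O2, and `COB(OC)[C:7]#[CH:1]`, whose triple bond joins C7, the carbon that carries boron and its two methoxy groups, to the terminal C1. C8 and O2 are the two ends that must reach the triple bond, and C7 and C1 are the two ends that receive them. That leaves us with two pairings.

On the substituted carbon at carbon path, C8-C7 forms and O2-C1 forms: `C1CC1[N+:4](=[CH2:8])[O-:2].COB(OC)[C:7]#[CH:1]>>COB(OC)[C:7]1=[CH:1][O:2][N:4](C2CC2)[CH2:8]1`. On the substituted carbon at oxygen path the pairing is crossed, with C8-C1 and O2-C7 as the new bonds: `C1CC1[N+:4](=[CH2:8])[O-:2].COB(OC)[C:7]#[CH:1]>>COB(OC)[C:7]1=[CH:1][CH2:8][N:4](C2CC2)[O:2]1`. Each product is a ring of five atoms in which N4 and O2 are neighbours and a double bond joins C7 and C1. The boron stays on C7 and the cyclopropyl group stays on N4. In one product C7 is bonded to C8; in the other C7 is bonded to O2.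

What do we want to know? How far has each new bond come at its transition state? How high is each barrier? And what tells the two transition states apart?

In both cases the reacting atoms form a ring of five atoms at the transition state. We start with the carbon-to-carbon pairing, where the optimised structure has 2.23 Å for C8-C7 and 1.94 Å for O2-C1 at the transition state of the substituted carbon at carbon path. Lengths are one measure, and progress in bond order is another: the bond orders are of Wiberg's kind, in the IAO basis, at B3LYP-D3(BJ)/def2-SVP. C8-C7 stands at 32% of its change in bond order at the transition state of the substituted carbon at carbon path, and O2-C1 stands at 37% of its change in bond order.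

Now we turn to the crossed pairing, where the calculation finds 1.98 Å for C8-C1 and 2.43 Å for O2-C7 at the transition state of the substituted carbon at oxygen path. C8-C1 stands at 45% of its change in bond order, while O2-C7 stands at 19% of its change in bond order.

With both saddle points on the board, we can ask how high they stand. For the energies, here the level is ωB97M-V/def2-TZVP//B3LYP-D3(BJ)/def2-SVP in the gas phase, energies are told in electronic energy and a barrier is measured from the separated molecules, save where something else is named. Each path has its barrier, and in the calculation from the substituted carbon at carbon path to the substituted carbon at oxygen path the barrier in electronic energy above the separated molecules at ωB97M-V/def2-TZVP//B3LYP-D3(BJ)/def2-SVP in the gas phase goes down by 2.1 kcal/mol, from 10.7 kcal/mol to 8.6 kcal/mol. The substituted carbon at oxygen path is favoured over the substituted carbon at carbon path, of the paths computed.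

Let us take the transition states one question at a time. Where do they stand along their paths? The transition state is early in both paths. Which new bond has come further on each path? O2-C1 and C8-C7 are about equally far along at the transition state of the substituted carbon at carbon path. On the other path, C8-C1 is further along than O2-C7 at the transition state of the substituted carbon at oxygen path.

Now we look at the two products. The reaction energy in electronic energy between the separate, relaxed molecules of the two sides at ωB97M-V/def2-TZVP//B3LYP-D3(BJ)/def2-SVP in the gas phase on the substituted carbon at oxygen path, -46.3 kcal/mol, is higher than that on the substituted carbon at carbon path, -48.9 kcal/mol.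

How do the two barriers read at the level that gave the geometries? The barrier in electronic energy above the separated molecules at B3LYP-D3(BJ)/def2-SVP in the gas phase on the substituted carbon at carbon path, 6.6 kcal/mol, is higher than that on the substituted carbon at oxygen path, 1.4 kcal/mol.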